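`COC(=O)C[N+:5](=[CH2:4])[O-:7].CO[C:2]#[CH:3]`

Start with the nitrones as drawn. Every member has a bare methylene end at C4, bonded to N5, and N5 also carries the oxygen O7 and one further group. The partner is always the same alkyne, `[CH:3]#[C:2]OC`: its C2 bears the methoxy group and its C3 bears a hydrogen. Two bonds form, C4-C2 and O7-C3, and the reacting atoms make a ring of five atoms at the transition state. C4-N5 drops to a single bond, and the triple bond between C2 and C3 ends up as a double bond in the product. Written out for the (methoxycarbonyl)methyl member, the change is `COC(=O)C[N+:5](=[CH2:4])[O-:7].CO[C:2]#[CH:3]>>COC(=O)C[N:5]1[CH2:4][C:2](OC)=[CH:3][O:7]1`.

Only the group on N5 changes. N5 sits between C4 and O7, so that group stands right beside both atoms that take up a new bond. Three members reach N5 through a methylene carbon. In `[CH2:4]=[N+:5]([O-:7])CC(=O)OC` that methylene is bonded to the ester carbon, in the allyl member `C=CC[N+:5](=[CH2:4])[O-:7]` to a vinyl group, and in the ethyl member `[CH2:4]=[N+:5]([O-:7])CC` to a methyl group. The other two reach N5 through a ring carbon: the cyclopropyl member `C=[N+]([O-])C1CC1` has a ring of three atoms, and the phenyl member `C=[N+]([O-])c1ccccc1` has a ring of six.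

What should the group on nitrogen do to the climb? The forecaster thought that the filled orbital of the alkyne would pair with the vacant orbital of the nitrone. The forecaster reasoned that electron-withdrawing groups on nitrogen would lower the barrier and plain donors would raise it. The forecaster expected that the ester group would pull hardest and give the lowest barrier. The forecaster judged that phenyl would help through conjugation and sit second. The forecaster expected that allyl would come third and cyclopropyl fourth. The forecaster reasoned that ethyl would raise the vacant orbital the most and have the highest barrier.

Now to the calculation, where energies are given in electronic energy at ωB97M-V/def2-TZVP//B3LYP-D3(BJ)/def2-SVP in the gas phase, unless something else is named, and a barrier is counted from the separated molecules. The blind forecast that the barriers would rise in the order the (methoxycarbonyl)methyl member, the phenyl member, the allyl member, the cyclopropyl member and the ethyl member does not hold: in rising order of the barrier in electronic energy above the separated molecules at ωB97M-V/def2-TZVP//B3LYP-D3(BJ)/def2-SVP in the gas phase: the phenyl member, 10.8 kcal/mol; the (methoxycarbonyl)methyl member, 12.2 kcal/mol; the allyl member, 13.6 kcal/mol, and the ethyl member, 14.1 kcal/mol, and the cyclopropyl member, 14.2 kcal/mol, about the same. The five span a range of 3.4 kcal/mol between the lowest and the highest value of the barrier in electronic energy above the separated molecules at ωB97M-V/def2-TZVP//B3LYP-D3(BJ)/def2-SVP in the gas phase in the series. A second functional gives a range of 3.6 kcal/mol between the lowest and the highest value of the barrier in electronic energy above the separated molecules at B3LYP-D3(BJ)/def2-SVP in the gas phase in the series.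

The next question for anyone making these rings: how much energy does each closure give back once the product has relaxed? In rising order of the reaction energy in electronic energy between the separate, relaxed molecules of the two sides at ωB97M-V/def2-TZVP//B3LYP-D3(BJ)/def2-SVP in the gas phase: the phenyl member, -57.4 kcal/mol, and the (methoxycarbonyl)methyl member, -57.2 kcal/mol, about the same; the allyl member, -55.1 kcal/mol, and the cyclopropyl member, -55.0 kcal/mol, and the ethyl member, -54.6 kcal/mol, about the same. Does the reaction energy go along with the barrier here? Among the five members, in every pair that differs in both, the lower barrier in electronic energy above the separated molecules at ωB97M-V/def2-TZVP//B3LYP-D3(BJ)/def2-SVP in the gas phase goes with the lower reaction energy between the separate, relaxed molecules of the two sides; in one further pair the barrier differs though the reaction energy does not.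

Next come the transition states themselves. Here bond orders are Wiberg bond orders in the IAO basis and charges are IAO charges, at B3LYP-D3(BJ)/def2-SVP. As for where the five stand on the path, the transition state is early in all five members. Bond by bond, C4-C2 has covered 32% of the way to its product bond order at the transition state of the phenyl member, and O7-C3 has covered 22% of the way to its product bond order. Set beside that, C4-C2 has covered 37% of the way to its product bond order at the transition state of the cyclopropyl member, and O7-C3 has covered 25% of the way to its product bond order.

Of the three groups tied on through a methylene carbon, the optimised structures show C4-C2 at 2.15 Å and O7-C3 at 2.26 Å at the transition state of the (methoxycarbonyl)methyl member, next to C4-C2 at 2.12 Å and O7-C3 at 2.26 Å at the transition state of the allyl member and C4-C2 at 2.11 Å and O7-C3 at 2.25 Å at the transition state of the ethyl member. The two groups tied on through a ring carbon give C4-C2 at 2.16 Å and O7-C3 at 2.31 Å at the transition state of the phenyl member and C4-C2 at 2.09 Å and O7-C3 at 2.28 Å at the transition state of the cyclopropyl member. And the C4-C2 distance at the transition state: does it go along with the barrier? Among the five members, in every pair that differs in both, the lower barrier in electronic energy above the separated molecules at ωB97M-V/def2-TZVP//B3LYP-D3(BJ)/def2-SVP in the gas phase goes with the longer C4-C2 distance at the transition state; in two further pairs the barrier differs though that distance does not.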